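The starting ether `Cc1ccc(/[CH:5]=[CH:6]/[CH2:1][O:8][CH:3]=[CH2:7])cc1` carries three groups along one chain. A para-methylphenyl ring sits on C5, which is joined by a trans double bond to C6. C6 is bonded to the methylene carbon C1, and C1 is bonded to the oxygen O8. On the other side of O8 stands a vinyl group, C3 with its terminal methylene C7. The product `Cc1ccc([C@@H:5]([CH2:7][CH:3]=[O:8])[CH:6]=[CH2:1])cc1` keeps the aryl ring on C5, which has become a stereocentre bearing a vinyl group and a chain that ends in an aldehyde. Reading one structure against the other gives the bond changes. C7-C5 forms and O8-C1 breaks. C3-O8 rises to a double bond, as does C1-C6, while C7-C3 drops to a single bond and C6-C5 drops to a single bond. The reacting atoms C5, C6, C1, O8, C3 and C7 form a ring of six atoms at the transition state. The bonds that change are the same in both paths and both lead to the same product; the fork lies in the shape of that ring, which gives the paths their names, boat and chair.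

From the structures alone, the forecaster reasoned that the chair would keep the two three-atom fragments staggered. It reasoned that the ends would then overlap well while C6 and C3 would stay apart. In the boat, the forecaster pictured C6 and C3 eclipsed, which should add a repulsion between filled orbitals, and it thought that the hydrogens on C5 and C7 would be eclipsed too. The forecaster argued that an open chain with no ring or tether would have nothing that could force the boat. The aryl group on C5 was expected to sit at no cost in the chair and to come into closer contact with the vinyl ether fragment in the boat. Its conjugation with C5 was thought to help both transition states alike, so it should leave the preference untouched. The forecaster expected that the chair path would have the lower barrier, by a margin it judged ordinary for an open-chain ether with a large group at the terminus.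

A convention for the energies is needed at this point: barriers are counted from the reactant at its lowest located minimum; unless something else is named they are given in electronic energy, in the gas phase, at ωB97M-V/def2-TZVP//B3LYP-D3(BJ)/def2-SVP. The blind forecast that the chair path would have the lower barrier holds: the barrier in electronic energy above the reactant at its lowest located minimum at ωB97M-V/def2-TZVP//B3LYP-D3(BJ)/def2-SVP in the gas phase on the chair path, 33.2 kcal/mol, is lower than that on the boat path, 37.4 kcal/mol. As to the size of the separation, the blind forecast of 6.0 kcal/mol for the gap by which the chair path would lie below the other, both barriers taken in electronic energy above the reactant at its lowest located minimum at ωB97M-V/def2-TZVP//B3LYP-D3(BJ)/def2-SVP in the gas phase, came out 1.8 kcal/mol too large, which counts as a hit.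

The verdict of the calculation follows from these two barriers: the chair path is favoured over the boat path, of the paths computed. In the computed numbers, the barrier in electronic energy above the reactant at its lowest located minimum at ωB97M-V/def2-TZVP//B3LYP-D3(BJ)/def2-SVP in the gas phase of the chair path lies 4.2 kcal/mol below that of the boat path. The energy of the whole step is a separate question, and here the reaction energy in electronic energy between the separate, relaxed molecules of the two sides at ωB97M-V/def2-TZVP//B3LYP-D3(BJ)/def2-SVP in the gas phase on the boat path, -12.8 kcal/mol, and that on the chair path, -13.0 kcal/mol, are about the same.

What sets the two saddle points apart is a matter of bond orders and charges, and the charges are IAO charges and the bond orders are of Wiberg's kind, in the IAO basis, at B3LYP-D3(BJ)/def2-SVP. On position along the path, the transition state is central in both paths. For the boat, O8-C1 is further along than C7-C5 at the boat transition state, and O8-C1 has covered 66% of the way to its product bond order at the boat transition state. For the chair, at the chair transition state, O8-C1 is further along than C7-C5, and O8-C1 has covered 61% of the way to its product bond order at the chair transition state. The terminal vinyl carbon carries a charge of -0.34 e on C7 at the boat transition state and a charge of -0.32 e on C7 at the chair transition state. Beyond these items, the two paths are about the same in the share of its change in bond order that C7-C5 has made, the charge on O8, the charge on C1 and the charge on C5, all at the transition state. One further check concerns the energies taken directly at the level of the geometries, where the barrier in electronic energy above the reactant at its lowest located minimum at B3LYP-D3(BJ)/def2-SVP in the gas phase on the chair path, 27.9 kcal/mol, is lower than that on the boat path, 30.9 kcal/mol.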